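Which bonds are made and lost between the two sides of the step `NC(=O)[CH:10]=[CH2:8].Clc1ccc([C:4](=[O:9])[O:6][OH:5])cc1>>NC(=O)[C@@H:10]1[CH2:8][O:5]1.Clc1ccc([C:4]([OH:9])=[O:6])cc1`, and what does each molecule become?

C10 and C8 are the two carbons of a double bond: C10 carries one hydrogen and the carbonyl carbon of an amide group, whose nitrogen has two hydrogens, and C8 is a methylene end with two hydrogens. In the other molecule, O5 is the end of a peroxy chain, bonded to O6 and H5, and O6 is bonded to C4, which carries the doubly bonded O9 and a benzene ring with a chlorine para to C4.

The step drawn here, read from left to right, is an epoxidation of an alkene by a peracid (the Prilezhaev reaction).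

On the left stand acrylamide, `C=CC(N)=O`, and para-chloroperbenzoic acid, `O=C(OO)c1ccc(Cl)cc1`. On the right stand the epoxide `NC(=O)[C@@H]1CO1`, a three-membered ring with the amide group on one ring carbon, and para-chlorobenzoic acid, `O=C(O)c1ccc(Cl)cc1`.

C8-O5 and C10-O5 form, and the ring consists of C8, C10 and O5. C8-C10 drops to a single bond. O5-O6 breaks, and O5 passes from O6 to the two carbons. O5-H5 breaks and H5-O9 forms, as H5 passes from O5 to O9. C4-O9 drops to a single bond, and O6-C4 rises to a double bond. On the right, O9 is the hydroxyl oxygen of the acid and O6 is its carbonyl oxygen. C10 bears O5, C8, one hydrogen and the amide carbon, and it is drawn as a stereocentre of one configuration. C8 bears O5, C10 and two hydrogens.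

The energies are electronic, in the gas phase; each reaction energy is taken between the separate, relaxed molecules of the two sides; the two levels differ in how the energy is computed, not in the structures: the geometries are those of B3LYP-D3(BJ)/def2-SVP.

For this step the calculation gives a reaction energy of -49.1 kcal/mol at B3LYP-D3(BJ)/def2-SVP and of -46.5 kcal/mol at B3LYP-D3(BJ)/def2-TZVP: the reaction energy shifts by +2.6 kcal/mol.

For this class (503 counted steps), the shift has a median of +2.8 kcal/mol, eight of ten from +2.3 kcal/mol to +3.4 kcal/mol; among those counted, this step lies inside that span.

Given a further step of the class, the estimate of the reaction energy at B3LYP-D3(BJ)/def2-TZVP is the value at B3LYP-D3(BJ)/def2-SVP plus 2.8 kcal/mol, give or take 0.6 kcal/mol, that span's farthest reach from its median; what the margin covers is the shift's spread among the counted steps, not the error of either level.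

On this step: -49.1 kcal/mol plus 2.8 kcal/mol gives -46.3 kcal/mol; the calculation at B3LYP-D3(BJ)/def2-TZVP has -46.5 kcal/mol; the difference, 0.2 kcal/mol, is inside the margin.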